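In `N[NH:2][CH2:5][NH:3][CH:4]=O` the methylene carbon C5 stands between two nitrogens, N2 and N3. N2 bears a terminal amino group and one hydrogen, and N3 bears one hydrogen and the formyl group, whose carbon is C4. The step as drawn is `N[NH:2][CH2:5][NH:3][CH:4]=O>>[NH:3]=[CH2:5].N[NH:2][CH:4]=O`. The class of this step gathers steps that start from one molecule, drawn from a public data set and recomputed at one level, in each of which, as here, a carbon-nitrogen bond forms, two carbon-nitrogen bonds break and a carbon-nitrogen single bond becomes a double bond. The sorting looks at the changing bonds and at which of them share an atom, at nothing beyond in the molecule; the members hold up to 10 non-hydrogen atoms. The reactant is an open chain of six non-hydrogen atoms. C4 carries the carbonyl oxygen and one hydrogen. N3 is an amide nitrogen, and N2, bonded to a second nitrogen, is a hydrazine nitrogen. The formyl group passes from N3 to N2: N3-C4 breaks and N2-C4 forms. C5-N2 breaks, and C5-N3 rises to a double bond. All four of these bonds lie among N2, C5, N3 and C4, and at the saddle point these reacting atoms form a ring of four atoms. The step ends in two molecules: methanimine `[NH:3]=[CH2:5]`, in which N3 bears one hydrogen and a double bond to the methylene carbon C5, and formohydrazide `N[NH:2][CH:4]=O`, in which N2 bears the formyl group beside its amino group. The two barriers are taken from the minimum at the reactant end of the path; one level serves throughout, B3LYP-D3(BJ)/def2-SVP in the gas phase, for geometries and harmonic frequencies too; in this class one molecule passes through the saddle point. No vibration is ever at rest; what all of them keep at absolute zero is the zero-point energy, and its change enters the barrier. This step's barrier goes from 65.3 kcal/mol in electronic energy to 63.1 kcal/mol with zero-point energy: by -2.2 kcal/mol. Among 156 steps of this class the correction runs from -3.6 kcal/mol to -1.6 kcal/mol in four cases of five, with -2.5 kcal/mol as its median; the step told here lies inside that range. With only the electronic barrier of a further step in hand: take off 2.5 kcal/mol, keep 1.1 kcal/mol as margin; at least four of five counted steps lay inside. 65.3 kcal/mol less 2.5 kcal/mol leaves 62.8 kcal/mol; computed: 63.1 kcal/mol; the gap, 0.3 kcal/mol, lies inside the margin.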